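`COC[CH2:9][OH:4].CC(C)C[N:6]=[CH2:7]`

H9-C7 and H4-N6 have to form, and H9-C9 and O4-H4 have to break, in this reaction: `COC[CH2:9][OH:4].CC(C)C[N:6]=[CH2:7]>>COC[CH:9]=[O:4].CC(C)C[NH:6][CH3:7]`. Where does each hydrogen go? Follow the labels across the arrow with me. H4 leaves O4 of the alcohol `COC[CH2:9][OH:4]` and lands on N6 of the imine `[CH2:7]=[N:6]CC(C)C`. H9 leaves C9 and lands on C7. And what does that do to the heavy atoms? C9-O4 rises to a double bond, which gives you the aldehyde `COCC=O`, and C7-N6 drops to a single bond, which gives you the amine `CNCC(C)C`. The methoxy group on one side and the branched chain on the other are carried across the arrow as drawn.

The step drawn here, read from left to right, is an uncatalysed transfer of two hydrogens from an alcohol to an imine.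

You now have two open questions in front of you. How high is the saddle point of this step? And how far does that number differ from one level of theory to the next? The saddle point and the minima on both sides were optimised at B3LYP-D3(BJ)/def2-SVP in gas phase. Every other level you meet today is a single point on those structures.

Here the level is B3LYP-D3(BJ)/def2-SVP in the gas phase, energies are told in electronic energy and a barrier is measured from the separated molecules, save where something else is named.

Which way does each of the other levels shift the barrier, and by how much? You take the shifts now and the barriers themselves afterwards. Start with the level that keeps the basis set of the geometry's own level and changes the functional. Set against B3LYP-D3(BJ)/def2-SVP, PBE0-D3(BJ)/def2-SVP//B3LYP-D3(BJ)/def2-SVP lowers the barrier, counted from the separated molecules, by 1.4 kcal/mol; both barriers are in electronic energy in the gas phase.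

Now leave that basis set. The remaining two levels share a different basis set with each other, and each has a functional of its own. Take them one at a time. Set against B3LYP-D3(BJ)/def2-SVP, ωB97M-V/def2-TZVP//B3LYP-D3(BJ)/def2-SVP raises the barrier, counted from the separated molecules, by 11.0 kcal/mol; both barriers are in electronic energy in the gas phase. And its partner? Set against B3LYP-D3(BJ)/def2-SVP, ωB97X-D/def2-TZVP//B3LYP-D3(BJ)/def2-SVP raises the barrier, counted from the separated molecules, by 8.5 kcal/mol; both barriers are in electronic energy in the gas phase.

With the shifts in hand, where do the barriers themselves stand? Keep the same order of levels, and begin at home. For the geometry's own level, the calculation has a barrier of 20.3 kcal/mol in electronic energy above the separated molecules at B3LYP-D3(BJ)/def2-SVP in the gas phase. Beside it you can write a barrier of 18.9 kcal/mol in electronic energy above the separated molecules at PBE0-D3(BJ)/def2-SVP//B3LYP-D3(BJ)/def2-SVP in the gas phase. Next in the line comes a barrier of 31.3 kcal/mol in electronic energy above the separated molecules at ωB97M-V/def2-TZVP//B3LYP-D3(BJ)/def2-SVP in the gas phase. The line closes with a barrier of 28.8 kcal/mol in electronic energy above the separated molecules at ωB97X-D/def2-TZVP//B3LYP-D3(BJ)/def2-SVP in the gas phase.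

One more question remains, and it concerns the two ends of the arrow. What separates the aldehyde and the amine from the alcohol and the imine? Go through the levels once more, in that same order. The geometry's own level gives you a -4.9 kcal/mol reaction energy in electronic energy between the separate, relaxed molecules of the two sides at B3LYP-D3(BJ)/def2-SVP in the gas phase. Write next to it a -5.3 kcal/mol reaction energy in electronic energy between the separate, relaxed molecules of the two sides at PBE0-D3(BJ)/def2-SVP//B3LYP-D3(BJ)/def2-SVP in the gas phase. Then comes a -2.9 kcal/mol reaction energy in electronic energy between the separate, relaxed molecules of the two sides at ωB97M-V/def2-TZVP//B3LYP-D3(BJ)/def2-SVP in the gas phase. Your final entry is a -4.3 kcal/mol reaction energy in electronic energy between the separate, relaxed molecules of the two sides at ωB97X-D/def2-TZVP//B3LYP-D3(BJ)/def2-SVP in the gas phase.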